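Which bonds have to be made and broken in `C[C:10](=[O:3])[C:1](C1OCCO1)=[C:4]=[O:6].[CH:5]#[CH:9]>>C[c:10]1[o:3][cH:5][cH:9][c:4](=[O:6])[c:1]1C1OCCO1`, and between which labelled atoms?

As drawn, from left to right, this step is a [4+2] cycloaddition of an alpha-oxoketene with an alkyne to a 4H-pyran-4-one.

Two bonds have to be made, O3-C5 and C4-C9, and every other change lies in bonds that keep their atoms.

One reactant, `C[C:10](=[O:3])[C:1](=[C:4]=[O:6])C1OCCO1`, is a ketene: C4 is its central carbon, doubly bonded to both C1 and O6. C1 bears two groups. One is an acetyl group, whose carbonyl carbon C10 carries a methyl group and the double-bonded oxygen O3. The other is attached through the ring carbon of a dioxolane. That dioxolane has five ring atoms, two of them oxygen, and its point of attachment is the carbon bonded to both oxygens. The other reactant, `[CH:5]#[CH:9]`, is acetylene: C5 and C9 are joined by a triple bond, and each bears one hydrogen and nothing else.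

In the ketene, the atoms O3, C10, C1 and C4 form a chain of four, and the two alkyne carbons bridge its ends. O3-C5 forms at the acetyl oxygen, and C4-C9 forms at the central ketene carbon. O3-C10 drops to a single bond. C10-C1, drawn as a single bond in the ketene, rises to a double bond. C1-C4 drops to a single bond. C5-C9 drops to a double bond. C4-O6 is drawn as a double bond on both sides of the arrow.

The product, `C[c:10]1[o:3][cH:5][cH:9][c:4](=[O:6])[c:1]1C1OCCO1`, holds one new ring of six atoms, five carbons and one oxygen. In it C10 carries the methyl group, C1 the dioxolane ring, C4 the exocyclic oxygen O6, and C5 and C9 one hydrogen each.

Both barriers count from the separated molecules, at B3LYP-D3(BJ)/def2-SVP, with geometries and harmonic frequencies of that level, as ideal gases at 298.15 K and 1 atm each; in this class two molecules meet at the saddle point. Added here are the changes in zero-point energy and thermal enthalpy and the entropy term, which is minus the temperature times the change in entropy. A correction of +11.7 kcal/mol leads from 16.1 kcal/mol in electronic energy to 27.8 kcal/mol in free energy. By itself the entropy term is +11.5 kcal/mol: two molecules that moved freely are one unit at the saddle point, and that motion is now vibration. Over 239 counted reactions of the class: a median of +12.7 kcal/mol, +11.4 kcal/mol to +13.9 kcal/mol for four in five; here it lies inside that range. Among these reactions a correction of +12.7 kcal/mol brought the electronic barrier to the one in free energy, within a margin of 1.3 kcal/mol, in at least four cases in five. This reaction's own sum, 28.8 kcal/mol, misses the computed 27.8 kcal/mol by 1.0 kcal/mol: inside the margin. On the same geometries the more reliable ωB97M-V/def2-TZVP gives this step an electronic barrier of 23.7 kcal/mol.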